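Which bonds change in the step `CCOC[C:7]([CH2:9]OCC)=[O+:6][O-:2]>>CCOC/[C:7](=[CH:9]\OCC)[O:6][OH:2]`, and what does its barrier say for a next step of the same class? H9-O2 forms and H9-C9 breaks. The step drawn here, read from left to right, is a 1,4-shift of a hydrogen from the syn alkyl group of a carbonyl oxide to its end oxygen. The reactant `CCOC[C:7]([CH2:9]OCC)=[O+:6][O-:2]` is the carbonyl oxide: C7 carries a double bond to O6, O6 bears the formal positive charge, and O2, singly bonded to O6, bears the formal negative charge. C7 has two carbon substituents, an ethoxymethyl group and C9. C9 is a methylene carbon that holds H9, a second hydrogen and an ethoxy group. The chain from C9 to O2 runs through C7 and O6. In the product `CCO/[CH:9]=[C:7](\COCC)[O:6][OH:2]`, C9-C7 rises to a double bond and C7-O6 drops to a single bond. O2 now bears the former H9, which makes a hydroperoxy group on C7; C9 now bears one hydrogen and its ethoxy group, and the formal charges are gone. The geometries come from B3LYP-D3(BJ)/def2-SVP; the barriers, electronic energies in the gas phase, count from the reactant at its lowest located minimum. +1.1 kcal/mol: by so much this step's barrier moves from B3LYP-D3(BJ)/def2-SVP, 15.7 kcal/mol, to B3LYP-D3(BJ)/def2-TZVP, 16.8 kcal/mol. The moves of 63 steps computed alike in its class have the median +1.4 kcal/mol; eight of ten of those steps lie between +0.6 kcal/mol and +1.8 kcal/mol: this step lies inside that span. For a next step computed alike, put the B3LYP-D3(BJ)/def2-TZVP barrier at the B3LYP-D3(BJ)/def2-SVP barrier plus the class's median, allowance 0.8 kcal/mol: eight of ten or more of the counted steps lay inside. By themselves this step's two barriers differ by 1.1 kcal/mol; the sum with the median, 17.1 kcal/mol, is 0.3 kcal/mol off, within the allowance. This step is itself among the 63 steps counted.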